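Which atoms change partners when this azide loses nitrogen and becomes an isocyanate?

Look at the groups around the reacting atoms in the drawing: `CC(=O)N(C)[CH2:1][C:5](=O)[N:7]=[N+:9]=[N-:4]>>CC(=O)N(C)[CH2:1][N:7]=[C:5]=O.[N:9]#[N:4]`.

The step drawn here, read from left to right, is a Curtius rearrangement.

The left side is one molecule, `CC(=O)N(C)[CH2:1][C:5](=O)[N:7]=[N+:9]=[N-:4]`, and its reacting end is an acyl azide. The carbonyl carbon C5 carries its oxygen, the methylene carbon C1 and the azide chain of N7, N9 and N4, with a formal plus charge on N9 and a formal minus charge on N4. C1 carries two hydrogens and an amide nitrogen, and that nitrogen bears a methyl group and an acetyl group.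

The right side is two molecules. One is the isocyanate `CC(=O)N(C)[CH2:1][N:7]=[C:5]=O`, in which the chain runs from C1 to N7, then to C5 and its oxygen. The other is dinitrogen, `[N:9]#[N:4]`, made of N9 and N4, with no formal charges.

C1 passes from C5 to N7: C1-C5 breaks, and C1-N7 is the new bond. N7-N9 breaks as well. C5-N7 rises to a double bond, and N9-N4 rises to a triple bond.

The geometries come from B3LYP-D3(BJ)/def2-SVP and stay the same at both levels; the comparison is of electronic energies in the gas phase; reaction energies are differences between the separate, relaxed molecules of the two sides.

This step's reaction energy is -44.5 kcal/mol at B3LYP-D3(BJ)/def2-SVP and -49.5 kcal/mol at B3LYP-D3(BJ)/def2-TZVP: the reaction energy shifts by -5.0 kcal/mol.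

Within the class, over 224 counted steps, the same change of level shifts the reaction energy by -4.8 kcal/mol in the median, by -5.4 kcal/mol to -4.5 kcal/mol in eight of ten; this step, one of those counted, lies inside that span.

For a further step of this class, its reaction energy at B3LYP-D3(BJ)/def2-SVP less 4.8 kcal/mol stands for the one at B3LYP-D3(BJ)/def2-TZVP; 0.6 kcal/mol is the margin (how far that span reaches from its median); the margin tells how well the one level can stand in for the other in this class, not how accurate either is.

On this step: -44.5 kcal/mol less 4.8 kcal/mol gives -49.3 kcal/mol, against -49.5 kcal/mol at B3LYP-D3(BJ)/def2-TZVP, a gap of 0.2 kcal/mol, inside the margin.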